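A: Start from the fork. The allyl vinyl ether `Br[C:3]([CH2:4][O:6][CH:5]=[CH2:2])=[CH2:8]` rearranges to `Br[C:3](=[CH2:4])[CH2:8][CH2:2][CH:5]=[O:6]`, and there are two ways to get there. Both make and break the same bonds. They differ only in the shape of the ring of six reacting atoms at the saddle point: chair or boat.

B: Name the bonds, please.

A: C2-C8 forms between the two methylene ends. O6-C4 breaks. Around them, C5-O6 rises to a double bond and C4-C3 rises to a double bond. C2-C5 drops to a single bond, and C3-C8 drops to a single bond. The bromine stays on C3 throughout.

B: One product, then, an aldehyde with a bromoalkene at the other end of the chain. What is open?

A: How long are the two changing bonds at each saddle point? How far has the bond change come? How high is each barrier from the common starting structure?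

B: Take the chair geometry.

A: The optimised chair structure has C2-C8 at 2.27 Å and O6-C4 at 1.85 Å at the chair transition state.

B: And the boat?

A: There the optimised structure has C2-C8 at 2.34 Å and O6-C4 at 1.89 Å at the boat transition state.

B: Distances are one measure. How far has the bonding itself changed?

A: A word on the measure: bond orders are Wiberg bond orders in the IAO basis, at B3LYP-D3(BJ)/def2-SVP. By that measure, the two forming and breaking bonds have made 42% of their change in bond order on average at the chair transition state. For the other shape, the two forming and breaking bonds have made 43% of their change in bond order on average at the boat transition state.

B: Where on the path does that put the saddle points?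

A: In the calculation, the transition state is central in both paths.

B: Do all six bonds change evenly in each ring?

A: An index exists for that, and the synchronicity at the chair transition state, 0.83, is larger than that at the boat transition state, 0.77.

B: Now the energies. From which zero do we count?

A: The convention, said once: barriers are counted from the reactant at its lowest located minimum; unless something else is named they are given in electronic energy, in the gas phase, at ωB97M-V/def2-TZVP//B3LYP-D3(BJ)/def2-SVP.

B: Then the two barriers.

A: Computed side by side, going from the boat path to the chair path lowers the barrier in electronic energy above the reactant at its lowest located minimum at ωB97M-V/def2-TZVP//B3LYP-D3(BJ)/def2-SVP in the gas phase by 3.6 kcal/mol, from 36.5 kcal/mol to 32.9 kcal/mol.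

B: Your verdict?

A: On these barriers, the chair path is favoured over the boat path, of the paths computed.

B: The two routes end at the same aldehyde. Does the energy of reaction separate them at all?

A: As for the two ends of the path, the reaction energy in electronic energy between the separate, relaxed molecules of the two sides at ωB97M-V/def2-TZVP//B3LYP-D3(BJ)/def2-SVP in the gas phase on the boat path, -18.7 kcal/mol, and that on the chair path, -18.7 kcal/mol, are about the same.

B: Back to the saddle points, one quantity at a time. The breaking bond?

A: Set side by side, O6-C4 at the chair transition state, 1.85 Å, is shorter than that bond at the boat transition state, 1.89 Å.

B: The mean progress of the two bonds?

A: For that share, the mean share of their change in bond order that the two forming and breaking bonds have made at the boat transition state, 43%, and that at the chair transition state, 42%, are about the same.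

B: Does the gap between the shapes also appear at the level of the geometries?

A: At that level too, the barrier in electronic energy above the reactant at its lowest located minimum at B3LYP-D3(BJ)/def2-SVP in the gas phase on the chair path, 28.7 kcal/mol, is lower than that on the boat path, 31.6 kcal/mol.

B: And the length of the forming bond at the transition state, beside the barrier?

A: In this pair the lower barrier in electronic energy above the reactant at its lowest located minimum at ωB97M-V/def2-TZVP//B3LYP-D3(BJ)/def2-SVP in the gas phase goes with the shorter C2-C8 distance at the transition state.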